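I start at the reactant end, with every bond as drawn. The reaction is `COC(=O)[N-:7][N+:4](C)=[CH2:6].C/[CH:3]=[CH:1]/[N+](=O)[O-]>>COC(=O)[N:7]1[N:4](C)[CH2:6][C@@H:3](C)[C@@H:1]1[N+](=O)[O-]`. As drawn, from left to right, this step is a 1,3-dipolar cycloaddition of an azomethine imine to an alkene.

I read the dipole. N4 carries a methyl group and the formal plus charge, and it is double-bonded to C6, a methylene end. N7 carries the formal minus charge and the methoxycarbonyl group. So the dipole offers two ends, C6 and N7, with N4 between them. Now the alkene. C3 carries a methyl group and one hydrogen. C1 carries the nitro group and one hydrogen.

The drawn product tells me what pairs with what. C6-C3 forms. N7-C1 forms. The carbon bearing the nitro group ends up on N7, and the carbon bearing the methyl group ends up on C6. The C6-N4 double bond drops to a single bond. The C3-C1 double bond drops to a single bond. The methyl group stays on N4, and the methoxycarbonyl group stays on N7. The product has a five-membered ring. That ring holds both nitrogens and three carbons.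

The bookkeeping is done. I fix my terms and follow the atoms. Unless something else is named, an energy here is an electronic energy at B3LYP-D3(BJ)/def2-SVP in the gas phase and a barrier is counted from the complex of the two partners. By bond order is meant the Wiberg bond order in the IAO basis, by charge the IAO charge.

I watch C6 and C3 on one side, N7 and C1 on the other. Once 24% of the stretch of the path in which the bonds change lies behind, the electronic energy at B3LYP-D3(BJ)/def2-SVP in the gas phase has come to 6.2 kcal/mol above the complex of the two partners; C6-C3 measures 2.44 Å (bond order 0.17), N7-C1 measures 2.47 Å (0.12).

Where does the transition state lie? 41% of the stretch of the path in which the bonds change lies before the transition state. Its shape is endo, with the nitro group as reference.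

How high is it? The calculation finds a barrier that comes to 8.6 kcal/mol in electronic energy above the complex of the two partners at B3LYP-D3(BJ)/def2-SVP in the gas phase. Beside it stands a barrier that comes to 12.8 kcal/mol in electronic energy above the complex of the two partners at ωB97M-V/def2-TZVP//B3LYP-D3(BJ)/def2-SVP in the gas phase.

Which of the two new bonds has come further at that saddle point? At the transition state, N7-C1 is less advanced than C6-C3.

Then I return to C6-C3 and N7-C1. Once 50% of the stretch of the path in which the bonds change lies behind, the electronic energy at B3LYP-D3(BJ)/def2-SVP in the gas phase has come to 7.4 kcal/mol above the complex of the two partners; C6-C3 measures 1.96 Å (bond order 0.59), N7-C1 measures 2.25 Å (0.32). From the point at 50% of that stretch the energy has 47.5 kcal/mol yet to fall to the minimum at the product end of the path. The calculation gives a reaction energy that comes to -40.1 kcal/mol in electronic energy between the minima at the two ends of the path at B3LYP-D3(BJ)/def2-SVP in the gas phase.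

Do the two new bonds change together or one after the other? Along the path C6-C3 changes before N7-C1.

Where along the stretch does each reach the middle of its change? C6-C3 has made half of its change by 45% of the stretch of the path in which the bonds change, and N7-C1 has made half of its change by 69% of that stretch.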